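We start at the reactant end of the path, with `C[Se@:5](=[O:8])[CH2:6][CH2:2]c1ccccc1F` on the board. Se5 carries a methyl group, the oxygen O8 and the methylene carbon C6. C6 is joined to C2, and C2 bears H2, a second hydrogen and a benzene ring with a fluorine next to the point of attachment. On the board the whole step is `C[Se@:5](=[O:8])[CH2:6][CH2:2]c1ccccc1F>>C[Se:5][OH:8].Fc1ccccc1[CH:2]=[CH2:6]`. As drawn, from left to right, this step is a selenoxide syn elimination.

Reading the two sides against each other, H2-O8 forms, H2-C2 breaks and C6-Se5 breaks. In the drawing C2-C6 rises to a double bond and Se5-O8 drops to a single bond. Two species stand on the right: the alkene carrying C2 and C6, and the small selenium species holding Se5, O8 and H2. At the transition state Se5, O8, H2, C2 and C6 form a ring of five atoms.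

Our bookkeeping for the board: barriers are counted from the minimum at the reactant end of the path; unless something else is named they are given in electronic energy, in the gas phase, at B3LYP-D3(BJ)/def2-SVP. For the bonds, the charges are IAO charges and the bond orders are of Wiberg's kind, in the IAO basis.

We look at three bonds now: H2-O8, H2-C2 and C6-Se5. At 1% of the stretch of the path in which the bonds change the electronic energy at B3LYP-D3(BJ)/def2-SVP in the gas phase is 4.0 kcal/mol above the minimum at the reactant end of the path, with H2-O8 at 1.82 Å (bond order 0.09), H2-C2 at 1.12 Å (0.83), C6-Se5 at 2.16 Å (0.78).

Where does the transition state lie on this stretch? The transition state lies at 28% of the stretch of the path in which the bonds change. How high is that saddle point? The climb to it comes out as a 13.9 kcal/mol barrier in electronic energy above the minimum at the reactant end of the path at B3LYP-D3(BJ)/def2-SVP in the gas phase. Beside it we write a 20.6 kcal/mol barrier in electronic energy above the minimum at the reactant end of the path at ωB97M-V/def2-TZVP//B3LYP-D3(BJ)/def2-SVP in the gas phase.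

How far have the bonds come there by their bond orders? The three forming and breaking bonds have made 43% of their change in bond order at the transition state, on average: by that measure (under 40% early, over 60% late) it is central; where it lies on the way, in per cent of the stretch, is another measure.

Do H2-C2 and H2-O8 change one after the other, or together? Along the path H2-C2 and H2-O8 change together, and H2-C2 and H2-O8 are about equally far along at the transition state. Where does C6-Se5 stand next to H2-C2 at the transition state? At the transition state, H2-C2 is further along than C6-Se5. And along the stretch, where does each of the three bonds reach the midpoint of its change? H2-O8 reaches half of its change at 29% of the stretch of the path in which the bonds change, H2-C2 reaches half of its change at 29% of that stretch, and C6-Se5 reaches half of its change at 35% of that stretch.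

Now we move on along the path and return to H2-O8, H2-C2 and C6-Se5. At 77% of the stretch of the path in which the bonds change the electronic energy at B3LYP-D3(BJ)/def2-SVP in the gas phase is 1.9 kcal/mol below the minimum at the reactant end of the path, with H2-O8 at 0.98 Å (bond order 0.81), H2-C2 at 1.96 Å (0.06), C6-Se5 at 2.77 Å (0.13). The point at 77% of that stretch is not the path's end: its energy stands 7.6 kcal/mol above the minimum at the product end of the path. The calculation gives a reaction energy in electronic energy between the minima at the two ends of the path at B3LYP-D3(BJ)/def2-SVP in the gas phase that comes to -9.5 kcal/mol.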